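`C[C:7]1(C)[CH:8]=[CH:2][C:5](c2cccc(F)c2)=[CH:3][S:6]1`

S6-C7 is the bond that has to break, and the bonds to be made are second links between atoms that are already neighbours: `C[C:7]1(C)[CH:8]=[CH:2][C:5](c2cccc(F)c2)=[CH:3][S:6]1>>C[C:7](C)=[CH:8]/[CH:2]=[C:5](/c1cccc(F)c1)[CH:3]=[S:6]`. The step drawn here, read from left to right, is a six-electron ring opening of a 2H-thiopyran, in which the bond from sulfur to the saturated ring carbon breaks, to an open-chain thiocarbonyl compound with a cis middle double bond.

On the left stands a six-membered ring of one sulfur atom and five carbon atoms. S6 has single bonds to C3 and C7. C7 carries two methyl groups and has its fourth bond to C8. C8 and C2 share a double bond, and each of them bears one hydrogen. C2 has a single bond to C5. C5 carries a phenyl ring with fluorine in the meta position, and it shares a double bond with C3, which bears one hydrogen.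

On the right stands an open chain, an isomer of the ring, with sulfur at one end and the carbon with the two methyl groups at the other. Its atoms run in the line S6, C3, C5, C2, C8, C7. S6-C7 breaks, and S6 ends up bonded to C3 alone. S6-C3 rises to a double bond, which makes the thiocarbonyl end of the chain. C5-C3 drops to a single bond. C2-C5 rises to a double bond, with the fluorophenyl group on C5 and a hydrogen on C2. C8-C2 drops to a single bond. C7-C8 rises to a double bond, and that double bond ends the chain with its two methyl groups on C7.

A reaction energy is the difference between the reactant and the product, each at its lowest located minimum; the comparison is of electronic energies in the gas phase; one set of geometries, optimised at B3LYP-D3(BJ)/def2-SVP, serves both levels. For this step the calculation gives a reaction energy of 13.6 kcal/mol at B3LYP-D3(BJ)/def2-SVP and of 19.8 kcal/mol at ωB97M-V/def2-TZVP; that is a shift of +6.2 kcal/mol. Over 290 counted steps of this class, the median shift is +5.6 kcal/mol, with eight of ten between +3.8 kcal/mol and +7.0 kcal/mol; among those counted, this step lies inside that span. On a further step of the class, the class's rule gives its reaction energy at ωB97M-V/def2-TZVP as the one at B3LYP-D3(BJ)/def2-SVP plus 5.6 kcal/mol, with a margin of 1.8 kcal/mol (how far the span above reaches from its median); the margin tells how well the one level can stand in for the other in this class, not how accurate either is. Worked on this step, 13.6 kcal/mol plus 5.6 kcal/mol makes 19.2 kcal/mol; at ωB97M-V/def2-TZVP the calculation gives 19.8 kcal/mol, 0.6 kcal/mol away, inside the margin.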